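In the selenide `C[Se:6]c1ccncc1`, Se6 carries a methyl group and a pyridine ring, bonded through the ring carbon opposite the ring nitrogen. In the peracid `C[C:1](=[O:9])[O:4][OH:5]`, C1 carries a methyl group, a double bond to O9 and a single bond to O4; O4 is joined to O5, and O5 carries H5. The reaction as drawn is `C[Se:6]c1ccncc1.C[C:1](=[O:9])[O:4][OH:5]>>C[Se@@:6](c1ccncc1)=[O:5].C[C:1]([OH:9])=[O:4]`. As drawn, from left to right, this step is an oxidation of a selenide to the selenoxide by a peracid.

Set side by side, the two sides of the drawing give the list of changes. Se6 and O5 start in different molecules, and Se6-O5 forms between them. O5-O4 breaks, which leaves O4 on C1. H5 starts on O5 and ends on O9, two atoms linked through O4 and C1: O5-H5 breaks and H5-O9 forms. That makes two bonds that form and two that break. At C1, C1-O9 drops to a single bond and O4-C1 rises to a double bond. The methyl groups and the ring carry none of these changes. The selenium product `C[Se@@:6](c1ccncc1)=[O:5]` holds Se6 with its methyl group, its ring and O5, and the acid `C[C:1]([OH:9])=[O:4]` holds C1 with O4 and with O9, which now bears the former H5.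

The path itself is a matter for the calculation. The setting, unless another is named: electronic energy, B3LYP-D3(BJ)/def2-SVP, the gas phase; a barrier is measured from the complex of the two partners. By bond order is meant the Wiberg bond order in the IAO basis. The path has a single stage. The bonds to look at on O5 are Se6-O5 and O5-O4, and those on H5 are O5-H5 and H5-O9: at 1% of the stretch of the path in which the bonds change the electronic energy at B3LYP-D3(BJ)/def2-SVP in the gas phase is 10.9 kcal/mol above the complex of the two partners, with Se6-O5 at 2.63 Å (bond order 0.09), H5-O9 at 1.80 Å (0.09), O5-H5 at 0.99 Å (0.75), O5-O4 at 1.47 Å (0.89).

Where on the stretch does the transition state lie? The transition state is reached at 39% of the stretch of the path in which the bonds change. At that saddle point the calculation finds a barrier above the complex of the two partners, in electronic energy at B3LYP-D3(BJ)/def2-SVP in the gas phase that comes to 15.8 kcal/mol. Beside it stands a barrier above the complex of the two partners, in electronic energy at ωB97M-V/def2-TZVP//B3LYP-D3(BJ)/def2-SVP in the gas phase that comes to 23.7 kcal/mol.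

How far have Se6-O5, H5-O9, O5-H5 and O5-O4 come there, by bond order? The four forming and breaking bonds have made 25% of their change in bond order at the transition state, on average: by that measure (under 40% early, over 60% late) it is early; where it lies on the way, in per cent of the stretch, is another measure.

Do these bonds change together or one after the other? Along the path O5-O4 changes before O5-H5. In the same way, along the path H5-O9 lags behind Se6-O5. And what of the two bonds to H5? Along the path H5-O9 and O5-H5 change together.

O5-H5 and H5-O9 are the bonds to look at next: at 77% of the stretch of the path in which the bonds change the electronic energy at B3LYP-D3(BJ)/def2-SVP in the gas phase is 9.8 kcal/mol above the complex of the two partners, with Se6-O5 at 1.92 Å (bond order 0.80), H5-O9 at 1.56 Å (0.23), O5-H5 at 1.07 Å (0.63), O5-O4 at 2.17 Å (0.18). The point at 77% of that stretch is not the path's end: its energy stands 41.6 kcal/mol above the minimum at the product end of the path. The calculation gives a reaction energy between the minima at the two ends of the path, in electronic energy at B3LYP-D3(BJ)/def2-SVP in the gas phase that comes to -31.8 kcal/mol.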